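Question: how high is the barrier for the fragmentation of `[CH2:1]=[C:5]=[CH:4][C:8](=C)[NH:3]C` into `C#CC` and `C=C=NC`, and what does each level of theory give for it?

Answer. Start with the bonds. C1-H3 forms, N3-H3 breaks and C8-C4 breaks. With labels the step reads `C=[C:8]([CH:4]=[C:5]=[CH2:1])[NH:3]C>>[CH3:1][C:5]#[CH:4].C=[C:8]=[N:3]C`. In the reactant H3 is bonded to N3, and N3 is bonded to C8. C8 carries C4, which opens the allene unit C4, C5, C1. The hydrogen H3 is handed from nitrogen to the terminal carbon of that unit. N3-C8 rises to a double bond, C5-C4 rises to a triple bond, and C1-C5 drops to a single bond. One molecule gives two. At the saddle point the reacting atoms N3, H3, C1, C5, C4 and C8 form a ring of six atoms.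

What do one new bond and two broken bonds cost in energy? How do the fragments compare in energy with the starting molecule? And how does the answer depend on the level chosen? A convention is needed here: barriers are counted from the minimum at the reactant end of the path; unless something else is named they are given in electronic energy, in the gas phase, at B3LYP-D3(BJ)/def2-SVP.

At the geometry's own level the saddle point has a barrier of 66.2 kcal/mol in electronic energy above the minimum at the reactant end of the path at B3LYP-D3(BJ)/def2-SVP in the gas phase. For the whole step the same treatment yields a reaction energy of 32.5 kcal/mol in electronic energy between the minima at the two ends of the path at B3LYP-D3(BJ)/def2-SVP in the gas phase.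

Now the single points on these optimised structures, one level after the other. The calculation finds a barrier of 68.7 kcal/mol in electronic energy above the minimum at the reactant end of the path at M06-2X/def2-TZVP//B3LYP-D3(BJ)/def2-SVP in the gas phase. Against the geometry's own level, going from B3LYP-D3(BJ)/def2-SVP to M06-2X/def2-TZVP//B3LYP-D3(BJ)/def2-SVP, in electronic energy in the gas phase, raises the barrier, counted from the minimum at the reactant end of the path, by 2.5 kcal/mol. The two ends of the path are then separated by a reaction energy of 28.3 kcal/mol in electronic energy between the minima at the two ends of the path at M06-2X/def2-TZVP//B3LYP-D3(BJ)/def2-SVP in the gas phase.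

The remaining level assigns the step a barrier of 69.2 kcal/mol in electronic energy above the minimum at the reactant end of the path at ωB97M-V/def2-TZVP//B3LYP-D3(BJ)/def2-SVP in the gas phase. Beside it stands a reaction energy of 28.8 kcal/mol in electronic energy between the minima at the two ends of the path at ωB97M-V/def2-TZVP//B3LYP-D3(BJ)/def2-SVP in the gas phase. As for the shift, going from B3LYP-D3(BJ)/def2-SVP to ωB97M-V/def2-TZVP//B3LYP-D3(BJ)/def2-SVP, in electronic energy in the gas phase, raises the barrier, counted from the minimum at the reactant end of the path, by 3.0 kcal/mol.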